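Four bonds change in `C=[C:1](O[N:3](C)[C:9](C)=O)[NH2:8]>>C=[C:1]1O[N:3]1C.C[C:9](=O)[NH2:8]`: N3-C1 forms, C9-N8 forms, C1-N8 breaks and N3-C9 breaks. As drawn, C1 carries the nitrogen N8, a methylene end and an oxygen, and that oxygen is bonded to N3. N3 carries a methyl group and the carbonyl carbon C9. In the products N8 is bonded to C9, while C1, the oxygen and N3 close a ring of three atoms.

What shape do the reacting atoms take at the saddle point? There they form a ring of four atoms. The saddle point and the minima on both sides were optimised at B3LYP-D3(BJ)/def2-SVP, and every other level named here is a single point on those geometries.

How high is this saddle point, and how far does the number differ from level to level? Energies are given in electronic energy at B3LYP-D3(BJ)/def2-SVP in the gas phase, unless something else is named, and a barrier is counted from the minimum at the reactant end of the path.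

What does the first change of level do to the barrier? Set against B3LYP-D3(BJ)/def2-SVP, B3LYP/def2-SVP//B3LYP-D3(BJ)/def2-SVP moves the barrier, counted from the minimum at the reactant end of the path, by 0.3 kcal/mol, which counts as about the same, both in electronic energy in the gas phase.

What happens on the move to another functional and another basis set? Set against B3LYP-D3(BJ)/def2-SVP, ωB97M-V/def2-TZVP//B3LYP-D3(BJ)/def2-SVP lowers the barrier, counted from the minimum at the reactant end of the path, by 2.5 kcal/mol, both in electronic energy in the gas phase.

What, then, are the barriers themselves? The barrier in electronic energy above the minimum at the reactant end of the path in the gas phase, always with the saddle point and the minima on both sides as optimised at B3LYP-D3(BJ)/def2-SVP, comes to 80.1 kcal/mol at B3LYP-D3(BJ)/def2-SVP, 80.5 kcal/mol at B3LYP/def2-SVP, 79.1 kcal/mol at M06-2X/def2-TZVP and 77.6 kcal/mol at ωB97M-V/def2-TZVP.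

And how far apart do the two ends of the path stand in energy? The calculation arrives at a reaction energy in electronic energy between the minima at the two ends of the path at B3LYP-D3(BJ)/def2-SVP in the gas phase that comes to 29.7 kcal/mol. Next comes a reaction energy in electronic energy between the minima at the two ends of the path at B3LYP/def2-SVP//B3LYP-D3(BJ)/def2-SVP in the gas phase that comes to 26.6 kcal/mol. The third entry is a reaction energy in electronic energy between the minima at the two ends of the path at M06-2X/def2-TZVP//B3LYP-D3(BJ)/def2-SVP in the gas phase that comes to 27.3 kcal/mol. The fourth entry is a reaction energy in electronic energy between the minima at the two ends of the path at ωB97M-V/def2-TZVP//B3LYP-D3(BJ)/def2-SVP in the gas phase that comes to 25.8 kcal/mol.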